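Student: If the carbon that changes hands between the two nitrogens carries a methyl group in place of a hydrogen, what does that do to the barrier?

Tutor: Let us read the structures as drawn. The methyl member is `C[N:7](C)[C:3](=O)[NH:2][CH2:6]C`, the hydrogen member `C[N:7](C)[C:3](=O)[NH:2][CH3:6]`. In both, the carbonyl carbon C3 sits between two nitrogens: N2, which bears a hydrogen and the alkyl carbon C6, and N7, which bears two methyl groups. In the products C6 is bonded to N7, giving `C[CH2:6][N:7](C)C` or `C[N:7](C)[CH3:6]`, and the other fragment is `[NH:2]=[C:3]=O`. The bond C6-N7 forms, C6-N2 breaks and N7-C3 breaks. The reacting atoms C6, N2, C3 and N7 form a ring of four atoms at the transition state. The one change sits directly on C6, an atom that gives up one bond and takes on another.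

From the structures alone, the forecaster pictured C6 at the saddle point as bound only weakly to both nitrogens and carrying some positive charge. The forecaster reasoned that a methyl group on such a carbon would stabilise it and would bring the transition state down against the reactant. It thought that the added group would also have to find room near the methyl groups on N7 and near the carbonyl oxygen, which should work the other way. The forecaster judged the electronic help to outweigh this, and it expected the methyl member to have the lower barrier by a small margin.

A word on conventions: energies are given in electronic energy at B3LYP-D3/TZVP in the gas phase, unless something else is named, and a barrier is counted from the reactant as the data set optimised it on its own. The energies are the RGD1 data set's own, at B3LYP-D3/TZVP; the set assigned each saddle point to its reaction with a trained classifier and reports no path followed from any of them at a DFT level; bond orders and charges are ours, at B3LYP-D3(BJ)/def2-SVP on the data set's geometries. As to which member: the blind forecast that the methyl member would have the lower barrier holds: the barrier in electronic energy at B3LYP-D3/TZVP in the gas phase (above the reactant as the data set optimised it on its own) for the methyl member, 79.4 kcal/mol, is lower than that for the hydrogen member, 80.7 kcal/mol. For the size of the difference, the blind forecast of 1.5 kcal/mol for the gap by which the methyl member would lie below the other, both barriers taken in electronic energy at B3LYP-D3/TZVP in the gas phase (above the reactant as the data set optimised it on its own), came out 0.2 kcal/mol too large, which counts as a hit. Set side by side, the barrier in electronic energy at B3LYP-D3/TZVP in the gas phase (above the reactant as the data set optimised it on its own) of the methyl member lies 1.3 kcal/mol below that of the hydrogen member.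

Now the two saddle points, bond by bond. The changed group stands on C6. The bonds to ask about are those that C6 holds. For the forming bond, C6-N7 at the transition state of the hydrogen member, 2.08 Å, is shorter than that bond at the transition state of the methyl member, 2.20 Å. For the breaking bond at the same carbon, C6-N2 at the transition state of the methyl member, 2.17 Å, is longer than that bond at the transition state of the hydrogen member, 2.11 Å. How far has each bond changed? Here by bond order is meant the Wiberg bond order in the IAO basis, at B3LYP-D3(BJ)/def2-SVP on the data set's geometries. In these terms C6-N7 stands at 38% of its change in bond order at the transition state of the methyl member, and C6-N7 stands at 43% of its change in bond order at the transition state of the hydrogen member. Within the methyl member, at the transition state of the methyl member, C6-N7 is less advanced than C6-N2, and C6-N2 is further along than N7-C3 at the transition state of the methyl member. In the other member, at the transition state of the hydrogen member, C6-N2 is further along than N7-C3. Away from the forming bond, the two members are about the same in the N7-C3 distance, the share of its change in bond order that C6-N2 has made and the share of its change in bond order that N7-C3 has made, all at the transition state. On the position of the saddle point, the transition state is central in both members. Looking at the product side, the reaction energy in electronic energy at B3LYP-D3/TZVP in the gas phase (between the molecules of the two sides, each as the data set optimised it on its own) for the methyl member, 21.4 kcal/mol, is higher than that for the hydrogen member, 19.7 kcal/mol.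

Which length at the transition state goes with the barrier in this pair?

In this pair the lower barrier in electronic energy at B3LYP-D3/TZVP in the gas phase goes with the longer C6-N7 distance at the transition state.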